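As drawn, with the groups on the reacting atoms in view: `O=C1[C@H](C[CH:2]N1C([C@@H](CSC(=O)C)C)=O)Cc1ccccc1.[CH:5](C#N)=[CH2:8]>>C([CH:5][CH2:8][C@@H:2]1C[C@H](Cc2ccccc2)C(N1C([C@H](C)CSC(=O)C)=O)=O)#N`. The substrate has a five-membered ring holding one nitrogen. C2 is the ring carbon that carries the unpaired electron, bonded to that nitrogen and to a ring methylene. The nitrogen also bears two acyl groups, the ring carbonyl and the side-chain acyl group that carries the thioester. On the acrylonitrile, C8 is the bare methylene end and C5 carries the cyano group. The drawing shows an attack of a carbon radical on an alkene bearing an acceptor group. C2-C8 forms, and C8-C5 becomes single. In the product the unpaired electron sits on C5.

The forecaster reasoned that the nitrogen lone pair should donate into the singly occupied orbital at C2 and make the radical somewhat nucleophilic. It argued that the two acyl groups would draw that lone pair away. It thought that less stabilisation should favour reactivity and that weaker polar matching should work against it. The forecaster concluded that these two effects should roughly offset each other. It expected the free-energy barrier to exceed the electronic one, because the partners should lose soft intermolecular motions as they tighten. The forecaster reasoned that trading a pi bond for a stronger sigma bond should make the step exothermic, and that the transition state should be early with a long forming bond.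

Geometry comes next. The alkene of the acrylonitrile gives the baseline, with C8-C5 at 1.33 Å at the reactant end of the path. The optimised transition state has C2-C8 of length 2.29 Å in the transition state and C8-C5 measuring 1.36 Å in the transition structure. On the forming bond, the forecast of 2.30 Å for C2-C8 was 0.01 Å too long. The product side shows C2-C8 at 1.54 Å in the path's last minimum and C8-C5 measuring 1.49 Å at the product end.

Now the energies. Barriers count from the complex of the two partners, as gas-phase free energy (low modes treated after Grimme, 1 atm and 298 K). Behind both energies and geometries stands the neural network potential OrbMol v2. This step needs a barrier of 6.3 kcal/mol. The blind forecast of 8.0 kcal/mol for the barrier ended up 1.7 kcal/mol too high. The reaction as a whole comes with a reaction energy of -21.0 kcal/mol, between the path's two minima. A single arrangement and conformer of the partners was followed, and a lower one may exist. The potential aims to copy ωB97M-V/def2-TZVPD.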